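One bond has to be made and one broken in `C[C:3]([CH3:4])=[C:5](C)[C:9](c1ccccc1Cl)=[O:2]>>C[C:3](=[CH2:4])/[C:5](C)=[C:9](/c1ccccc1Cl)[OH:2]`: H4-O2 forms and H4-C4 breaks. H4 is bonded to the methyl carbon C4, and O2 is the carbonyl oxygen on C9. The carbons C3 and C5 link those two ends, and the drawn structures show the chain changing as well: C4-C3 rises to a double bond, C3-C5 drops to a single bond, C5-C9 rises to a double bond and C9-O2 drops to a single bond. The chlorophenyl ring on C9 is drawn alike on both sides.

As drawn, from left to right, this step is a [1,5] sigmatropic shift of hydrogen from a methyl group, cis to the carbonyl group, to the oxygen of an enone or enal, giving a dienol.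

The saddle point and the minima on both sides were optimised at B3LYP-D3(BJ)/def2-SVP, and every other level named below is a single point on those structures. What does the step cost at that level, and how far does the number differ at the others? The setting, unless another is named: electronic energy, B3LYP-D3(BJ)/def2-SVP, the gas phase, with a barrier measured from the reactant at its lowest located minimum. For the climb to the saddle point, the calculation finds a barrier that comes to 26.6 kcal/mol in electronic energy above the reactant at its lowest located minimum at B3LYP-D3(BJ)/def2-SVP in the gas phase. Across the whole step it finds a 10.4 kcal/mol reaction energy in electronic energy between the reactant and the product, each at its lowest located minimum at B3LYP-D3(BJ)/def2-SVP in the gas phase.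

What part does the dispersion term play in this barrier? With that term removed, the level is B3LYP/def2-SVP. Its single point yields a barrier that comes to 26.8 kcal/mol in electronic energy above the reactant at its lowest located minimum at B3LYP/def2-SVP//B3LYP-D3(BJ)/def2-SVP in the gas phase. The whole step comes out with a 10.5 kcal/mol reaction energy in electronic energy between the reactant and the product, each at its lowest located minimum at B3LYP/def2-SVP//B3LYP-D3(BJ)/def2-SVP in the gas phase. At B3LYP-D3(BJ)/def2-SVP, in electronic energy, the D3(BJ) dispersion term moves the barrier, counted from the reactant at its lowest located minimum, by 0.2 kcal/mol: the two values count as about the same.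

What happens with a different functional on that basis set? The level to ask is ωB97X-D/def2-SVP. This level carries a barrier that comes to 28.4 kcal/mol in electronic energy above the reactant at its lowest located minimum at ωB97X-D/def2-SVP//B3LYP-D3(BJ)/def2-SVP in the gas phase. For the whole step there is a 10.5 kcal/mol reaction energy in electronic energy between the reactant and the product, each at its lowest located minimum at ωB97X-D/def2-SVP//B3LYP-D3(BJ)/def2-SVP in the gas phase. Set against B3LYP-D3(BJ)/def2-SVP, ωB97X-D/def2-SVP//B3LYP-D3(BJ)/def2-SVP raises the barrier, counted from the reactant at its lowest located minimum, by 1.8 kcal/mol; both barriers are in electronic energy in the gas phase.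

One level remains, M06-2X/6-31G(d), which brings another functional and another basis set. How high is the saddle point there? Its single point returns a barrier that comes to 32.4 kcal/mol in electronic energy above the reactant at its lowest located minimum at M06-2X/6-31G(d)//B3LYP-D3(BJ)/def2-SVP in the gas phase. From reactant to product stands a 12.3 kcal/mol reaction energy in electronic energy between the reactant and the product, each at its lowest located minimum at M06-2X/6-31G(d)//B3LYP-D3(BJ)/def2-SVP in the gas phase. Set against B3LYP-D3(BJ)/def2-SVP, M06-2X/6-31G(d)//B3LYP-D3(BJ)/def2-SVP raises the barrier, counted from the reactant at its lowest located minimum, by 5.8 kcal/mol; both barriers are in electronic energy in the gas phase.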